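In `[CH2:3]=[O+:2][O-:4].CC(C)[C:7](C)=[CH2:1]>>CC(C)[C@:7]1(C)[O:4][O:2][CH2:3][CH2:1]1`, the alkene carbon C7 bears a methyl group and an isopropyl group, and its neighbour C1 is a methylene end. The carbon C3 of the dipole is also a methylene end, bonded to the central oxygen O2, which carries the formal positive charge; the terminal oxygen O4 carries the formal negative charge. The step drawn here, read from left to right, is a 1,3-dipolar cycloaddition of a carbonyl oxide to an alkene. The left side holds two molecules: the carbonyl oxide `[CH2:3]=[O+:2][O-:4]` and the branched alkene `[CH2:1]=[C:7](C)C(C)C`. The right side holds one molecule, `CC(C)[C@@:7]1(C)[CH2:1][CH2:3][O:2][O:4]1`, a saturated five-membered ring with two neighbouring oxygen atoms and no formal charges. Two bonds form: C3-C1 joins the two methylene carbons, and O4-C7 joins the terminal oxygen to the substituted alkene carbon. C3-O2 drops to a single bond, and C1-C7 drops to a single bond. In the product, C7 is a stereocentre as drawn, with four different substituents. By reaction energy is meant the difference between the separate, relaxed molecules of the two sides; all energies are electronic energies in the gas phase; only the level of the energy changes: the geometries are those of B3LYP-D3(BJ)/def2-SVP. This step's reaction energy is -70.2 kcal/mol at B3LYP-D3(BJ)/def2-SVP and -62.5 kcal/mol at B3LYP-D3(BJ)/def2-TZVP; that is a shift of +7.7 kcal/mol. Over 241 counted steps of this class, the shift has a median of +7.1 kcal/mol, eight of ten from +6.5 kcal/mol to +8.1 kcal/mol; this step, one of those counted, lies inside that span. On a further step of the class, the class's rule gives its reaction energy at B3LYP-D3(BJ)/def2-TZVP as the one at B3LYP-D3(BJ)/def2-SVP plus 7.1 kcal/mol, allowing 1.0 kcal/mol (how far the span above reaches from its median); the margin tells how well the one level can stand in for the other in this class, not how accurate either is. Applied to this step, the rule turns -70.2 kcal/mol into -63.1 kcal/mol (plus 7.1 kcal/mol); the value computed at B3LYP-D3(BJ)/def2-TZVP is -62.5 kcal/mol, 0.6 kcal/mol away, inside the margin. B3LYP-D3(BJ)/def2-TZVP puts this step's reaction energy too high: on the same geometries ωB97M-V/def2-TZVP gives -73.7 kcal/mol.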